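One step, so I take it piece by piece. The forecaster saw the structures, the bonds that change, the level, the medium and the question. It saw no number of the calculation.

Here is the reaction as drawn: `O=[C:7](N1[C@@H](/C=C/c2ccccc2)CC=CC1=O)/[CH:4]=[CH:6]/c1ccccc1.C[S-:3]>>c1ccccc1[C@@H:6](/[CH:4]=[C:7](/[O-])N1C(=O)C=CC[C@@H]1/C=C/c1ccccc1)[S:3]C`

This is a conjugate addition of a thiolate to an unsaturated carbonyl compound.

I read the drawing before anything else. The methanethiolate carries its negative charge on S3. In the substrate, C6 bears a phenyl group. The nitrogen sits in a six-membered ring and bears two carbonyl groups. One bond forms, C6-S3. C4-C6 becomes a single bond. C7-C4 becomes double, and the bond from C7 to its oxygen becomes single. In the product the oxygen on C7 carries the negative charge. That much is fixed.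

Now the forecaster's reasoning, as I retell it. The forecaster reasoned that the nitrogen would donate only weakly into the carbonyl at C7. That carbonyl would then behave more like a ketone than an ordinary amide. The phenyl group on C6 would lose its conjugation with the alkene, and that should raise the barrier somewhat. The forecaster reasoned that a thiolate in the gas phase would be a strong nucleophile. It also reasoned that the ion and the dipole would be well bound before reaction, and that charge would have to move from the compact sulfur onto the delocalised enolate. The forecaster judged that delocalisation across the two carbonyl groups would help, but that premise is mistaken: the enolate's charge is shared by C4 and the oxygen on C7, and cannot reach the ring carbonyl by resonance. The forecaster inferred a figure for the barrier from these points.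

For the geometry, the forecaster reasoned that sulfur would interact at long range through its large radius. It expected C6-S3 to stay long at the saddle point. The forecaster guessed one distance for that bond.

Now I turn to the calculation.

Behind the geometries and energies stands OrbMol v2 (a neural network potential). The potential imitates ωB97M-V with def2-TZVPD. A small network trained on like steps at the potential's target DFT level corrected geometries and energies alike.

The measure is gas-phase electronic energy, from the two partners' complex.

How high is the climb? This step has a barrier that comes to 8.2 kcal/mol. A single arrangement and conformer of the partners was followed, and a lower one is not ruled out.

The blind guess of 6.0 kcal/mol for the barrier lies 2.2 kcal/mol under the calculated value.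

Next, the balance of the step. I note a 0.5 kcal/mol reaction energy, between the minima at either end.

Now the bonds themselves. GFN2-xTB yielded charges and Wiberg bond orders. I read a bond order of 0.33 for C6-S3 in the transition structure, a bond order of 1.48 for C4-C6 and a bond order of 1.23 for C7-C4.

One distance remains, and I begin with the product. There I find C6-S3 at 1.89 Å at the path's end. The saddle point has C6-S3 of length 2.50 Å at the saddle.

The guess of 2.45 Å for C6-S3 is 0.05 Å shorter than the calculated value.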